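`C/[N:9]=[N+:8](\C)[N-:3]C(=O)C(F)(F)F.CC(=O)[C:6]#[CH:4]`

Study notes, one step. The ring where the bonds change has five atoms at the transition state: the reacting atoms N3, N8, N9, C6 and C4, in the reaction `C/[N:9]=[N+:8](\C)[N-:3]C(=O)C(F)(F)F.CC(=O)[C:6]#[CH:4]>>CC(=O)[C:6]1=[CH:4][N:3](C(=O)C(F)(F)F)[N:8](C)[N:9]1C`.

Now the partners, one at a time. `C/[N:9]=[N+:8](\C)[N-:3]C(=O)C(F)(F)F` is an open chain of three nitrogens, running N9, N8, N3. N9 carries a methyl group and a double bond to N8. N8 carries the other methyl group and the formal plus charge. N3 carries the formal minus charge and a trifluoroacetyl group, whose carbonyl carbon is bonded straight to N3. So the two ends of the chain are N9 and N3, with N8 in the middle.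

The other partner, `CC(=O)[C:6]#[CH:4]`, has a carbon-carbon triple bond between C6 and C4. C4 is the terminal carbon and carries the hydrogen; C6 carries the acetyl group.

Now line the two up. Each end of the nitrogen chain takes one alkyne carbon, and `CC(=O)[C:6]1=[CH:4][N:3](C(=O)C(F)(F)F)[N:8](C)[N:9]1C` shows which: N9 is bonded to C6, and N3 is bonded to C4. The carbon with the acetyl group is therefore joined to the nitrogen with a methyl group, and the carbon with the hydrogen is joined to the nitrogen with the trifluoroacetyl group. N9-C6 is a new bond and N3-C4 is a new bond: two bonds form, and no bond breaks as drawn. N9-N8 drops to a single bond. C6-C4 drops to a double bond. N8-N3 is a single line in both drawings. The formal charges on N8 and N3 are gone in the product, a five-membered ring of three adjacent nitrogens and two carbons.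

How high is the barrier of this step?

No structure was relaxed in a solvent: each number there rests on single points at the gas-phase geometries and is set against the gas phase; energies are electronic, at B3LYP-D3(BJ)/def2-SVP, the barrier counted from the complex of the two partners; 0.5 kcal/mol or less counts as about the same.

The calculation gives a barrier of 13.8 kcal/mol in the gas phase.

In the conductor-like model acetonitrile lowers the barrier by 1.6 kcal/mol and toluene lowers it by 0.9 kcal/mol.

In SMD acetonitrile lowers the barrier by 2.3 kcal/mol and toluene lowers it by 1.8 kcal/mol.

The two continuum models part most for toluene: SMD gives a barrier 0.9 kcal/mol lower than the conductor-like model.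

The trifluoroacetyl group stays on N3 and the acetyl group stays on C6 from the partners through to the product.

By charge is meant the IAO charge.

The labelled atoms are the three chain nitrogens N3, N8 and N9 and the two alkyne carbons C4 and C6; at them N9-C6 and N3-C4 form, N9-N8 drops to a single bond, C6-C4 drops to a double bond, and N8-N3 is a single line in both drawings.

At the transition state the labelled atoms bear 0.27 e less charge, signs aside, than at the reactant end of the path.

In every 100 steps computed alike whose labelled atoms bear over 0.10 e less charge, signs aside, at the transition state, acetonitrile in the conductor-like model lowers the barrier in 31, raises it in 32 and leaves it about the same in 37: this step belongs to the 31 with the lower barrier; in SMD acetonitrile lowers this step's barrier.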